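Which bonds have to be made and which broken can be read from the reaction as drawn: `COc1ccccc1[N:3]=[N+:8]=[N-:7].C1[CH:1]=[CH:2]1>>COc1ccccc1[N:3]1[N:8]=[N:7][C@H:2]2C[C@@H:1]12`. As drawn, from left to right, this step is a 1,3-dipolar cycloaddition of an azide to an alkene. Two bonds have to be made, N3-C1 and N7-C2, and none has to be broken outright. N3-N8 drops to a single bond. C1-C2 drops to a single bond. The azide is an aryl azide: its chain of three nitrogens runs N3, N8, N7, with the formal positive charge on N8 and the formal negative charge on N7. N3 is the nitrogen attached to the benzene ring, and a methoxy group stands on the ring carbon next to the one bearing N3. N7 is the terminal nitrogen and carries no substituent. The alkene is cyclopropene: C1 and C2 each bear one hydrogen, and both are joined to the same methylene carbon. The product carries no formal charge, and N3 in it is bonded to three atoms: N8, C1 and the aryl carbon. Every structure stays as optimised in the gas phase; a solvent model changes the energy alone; the barriers told here are electronic energies, all at B3LYP-D3(BJ)/def2-SVP; a barrier is counted from the separated molecules. In a conductor-like polarizable continuum model of acetonitrile this step's barrier is 9.3 kcal/mol; in the SMD (solvation model based on density) continuum model of acetonitrile it is 8.4 kcal/mol: the change of model shifts the barrier by -0.9 kcal/mol. Looking at all 647 counted steps of this class, eight of ten shifts lie from -1.7 kcal/mol to -1.0 kcal/mol, around a median of -1.4 kcal/mol; this step belongs to those counted and lies above that span. For a further step that belongs to this class, take 1.4 kcal/mol off the value in the conductor-like model of acetonitrile, and the result estimates that step's barrier in the SMD model of acetonitrile; that estimate has a margin of 0.4 kcal/mol (so far does the span reach from its median); that margin is on the change of model alone. Taking this step as the case, 9.3 kcal/mol less 1.4 kcal/mol is 7.9 kcal/mol; computed in the SMD model of acetonitrile, the barrier is 8.4 kcal/mol, and that leaves 0.5 kcal/mol, outside the margin; had nothing been taken off, 0.9 kcal/mol would lie between the two.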